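Student: What happens in `CO[C:2]1=[CH:4][CH:1]=[CH:8]C1.CC(=O)OC[CH:9]=[O:3]>>CO[C@:2]12C[C@H:8]([CH:1]=[CH:4]1)[O:3][C@H:9]2COC(C)=O`, and how much energy does it take?

Tutor: Begin with the bonds. C2-C9 forms and C8-O3 forms, and those are the two new bonds. C9-O3 drops to a single bond, C2-C4 drops to a single bond, and C1-C8 drops to a single bond, while C4-C1 rises to a double bond. The step drawn here, read from left to right, is a hetero-Diels-Alder reaction of a diene with a heterodienophile. To keep the molecules apart in what comes next, partner A is `CO[C:2]1=[CH:4][CH:1]=[CH:8]C1`, which bears C1, C2, C4 and C8, and partner B is `CC(=O)OC[CH:9]=[O:3]`, which bears O3 and C9.

Now look at what sits on the reacting atoms. C2 carries the methoxy group, and C9 carries the acetoxymethyl group. Partner A is a ring of five carbons, and C2 and C8 are both joined to its methylene carbon. The two new bonds link C2 and C8 through C9 and O3, so a second ring closes. That leaves several open questions. How close are the new partners at the transition state? How far has each bond come? Which partner gives up electrons, and what does it cost to bend each one into shape?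

Take the geometry to begin with. The transition state is exo, and its reacting atoms form a ring of six atoms. The optimised saddle point has lengths of 2.01 Å for C2-C9 and 1.98 Å for C8-O3 at the transition state. For comparison, take C2-C9 at 1.58 Å at the product end of the path and C8-O3 at 1.46 Å.

Distances alone leave the progress of each bond open, and bond orders can help with that. Here, the charges are IAO charges and the bond orders are of Wiberg's kind, in the IAO basis, at B3LYP-D3(BJ)/def2-SVP. So how far has each new bond come? C2-C9 stands at 52% of its change in bond order at the transition state, and C8-O3 stands at 44% of its change in bond order. What about the bonds of the carbon chain in partner A? The same structure carries a bond order of 1.24 for C2-C4, a bond order of 1.35 for C1-C8 and a bond order of 1.50 for C4-C1. The carbonyl of partner B has a bond order of 1.36 for C9-O3.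

Where does this point lie between reactant and product? This is a central transition state, and along the path the bonds change in one stage.

Which way does charge move? Partner A has given up 0.30 e of charge at the transition state, and partner B has taken up 0.30 e of charge at the transition state.

Now we can turn to the energy. Throughout, energies are given in electronic energy at ωB97M-V/def2-TZVP//B3LYP-D3(BJ)/def2-SVP in the gas phase and a barrier is counted from the separated molecules, unless something else is named. How high is the climb? The calculation gives a barrier of 22.3 kcal/mol at ωB97M-V/def2-TZVP//B3LYP-D3(BJ)/def2-SVP in the gas phase, in electronic energy, above the separated molecules.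

What does bending each partner cost? The electronic distortion energy of partner B at B3LYP-D3(BJ)/def2-SVP in the gas phase, 19.0 kcal/mol, is smaller than that of partner A, 26.5 kcal/mol. And how do those costs relate to the attraction between the partners? The 26.5 kcal/mol of electronic energy to distort partner A, the 19.0 kcal/mol of electronic energy to distort partner B and the electronic interaction energy of -27.8 kcal/mol between them add up to the barrier of 17.7 kcal/mol in electronic energy above the separated molecules at B3LYP-D3(BJ)/def2-SVP in the gas phase.

Where does the step end? Its close comes with a -9.7 kcal/mol reaction energy at ωB97M-V/def2-TZVP//B3LYP-D3(BJ)/def2-SVP in the gas phase, in electronic energy, between the separate, relaxed molecules of the two sides.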